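Bonds to make and break, read by label off the drawn reaction: `C/[N+:2]([CH2-:3])=[CH:9]/C#N.CO[CH:8]=[CH2:6]>>CO[C@H:8]1[CH2:3][N:2](C)[C@H:9](C#N)[CH2:6]1`. As drawn, from left to right, this step is a 1,3-dipolar cycloaddition of an azomethine ylide to an alkene.

Two bonds form here, C9-C6 and C3-C8. No bond breaks outright, and C6-C8 and N2-C9 each drop to a single bond. The left-hand molecule is a chain of three reacting atoms: C3, N2, C9. N2 stands in the middle, carries the formal positive charge and a methyl group, and is singly bonded to C3 and doubly bonded to C9. C3 is a methylene end with the formal negative charge. C9 bears one hydrogen and a cyano group. As drawn, the cyano group stands on the same side of that double bond as C3, opposite the methyl group. The right-hand molecule is methyl vinyl ether: C6 is the methylene end of its double bond, and C8 bears one hydrogen and the methoxy group.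

The pairing is fixed by the drawing. C3, the methylene end of the chain, takes its new bond to C8, the carbon with the methoxy group. C9, the carbon with the cyano group, takes its new bond to C6, the methylene end of the alkene. The product is a five-membered ring of N2, C3, C8, C6 and C9, one nitrogen and four carbons, with both formal charges gone. N2 is now a neutral ring nitrogen that keeps its methyl group. C8 holds the methoxy group and C9 the cyano group, each with one hydrogen, and both are drawn as stereocentres, with C6 between them. C3 and C6 are ring methylenes.

The geometries come from B3LYP-D3(BJ)/def2-SVP; the barriers, electronic energies in the gas phase, count from the separated molecules. From M06-2X/def2-TZVP to ωB97M-V/def2-TZVP this step's barrier goes from 7.6 kcal/mol to 7.2 kcal/mol: by -0.4 kcal/mol. Eight of ten of the 61 steps of its class computed alike show a move between -0.7 kcal/mol and 0.0 kcal/mol, with a median of -0.3 kcal/mol: this step lies inside that span. A small median move, -0.3 kcal/mol: what counts on a next step of this class computed alike is the allowance, 0.4 kcal/mol around the barrier at M06-2X/def2-TZVP with the median added: it held in eight of ten or more of these steps. For this step the sum is 7.3 kcal/mol and the barrier at ωB97M-V/def2-TZVP 7.2 kcal/mol: 0.1 kcal/mol apart, within the allowance; taken as it is, the barrier at M06-2X/def2-TZVP misses that at ωB97M-V/def2-TZVP by 0.4 kcal/mol; this step is one of the 61 steps counted.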